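Look at what sits at the ends of the chain in `Cl[C:6]([CH+]/[CH:4]=[CH:1]/[Cl:3])=[CH2:7]>>Cl[C+:6]1C=[CH:4][C@@H:1]([Cl:3])[CH2:7]1`. C1 carries the chlorine Cl3 and one hydrogen, and C7 is a methylene end with two hydrogens. Next to C7 stands C6, which carries a chlorine of its own. The step drawn here, read from left to right, is a 4 pi electrocyclic ring closure of a pentadienyl cation.

What is the reactant, then? `[CH2:7]=[C:6](Cl)[CH+]/[CH:4]=[CH:1]/[Cl:3]` is an open chain of five carbons with a formal positive charge on the middle one. That middle carbon has no label in the drawing and bears one hydrogen and nothing else beyond its two chain neighbours. On one side of it lies the double bond C7-C6, and on the other side lies the double bond C4-C1. C4 bears one hydrogen. The two ends of the chain are C1 and C7.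

Which bonds change? One bond forms, C7-C1, and it links those two ends. C7-C6 drops to a single bond, and C4-C1 drops to a single bond. Both chlorines stay on the carbons that carry them in the drawing.

What is new in `Cl[C+:6]1C=[CH:4][C@@H:1]([Cl:3])[CH2:7]1`? It holds a five-membered ring of carbons, closed by C7-C1. Count the ring atoms: C1, C4, the unlabelled carbon, C6 and C7. C7 is now a ring methylene between C1 and C6. C1 is a stereocentre, drawn with a defined configuration, and bears Cl3 and one hydrogen. C6 bears its chlorine and the formal positive charge. The one double bond of the ring joins C4 to the unlabelled carbon.

Barriers from the reactant at its lowest located minimum, in electronic energy, in the gas phase, on geometries optimised at B3LYP-D3(BJ)/def2-SVP. This step's barrier is 14.3 kcal/mol at B3LYP-D3(BJ)/def2-SVP and 11.8 kcal/mol at ωB97M-V/def2-TZVP: it moves by -2.5 kcal/mol. Over 188 steps of the class, computed alike, that change has a median of -2.1 kcal/mol; its middle eight tenths run from -4.1 kcal/mol to -0.4 kcal/mol: this step lies inside that span. In eight of ten or more of these steps the class's median, added to the barrier at B3LYP-D3(BJ)/def2-SVP, gave the barrier at ωB97M-V/def2-TZVP to within 2.0 kcal/mol: on a next step of the class computed alike allow for that much. For this step too the sum came within the allowance: 12.2 kcal/mol, 0.4 kcal/mol from its barrier at ωB97M-V/def2-TZVP; with nothing added the two barriers lie 2.5 kcal/mol apart; this step is itself among the 188 steps counted.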